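`N#C[C:5]1=[C:10](c2cccc(Cl)c2)[O:6][C:9](=[O:4])[C:1]1=[O:3]`

A cyano group sits on C5 and a meta-chlorophenyl group on C10, and both atoms belong to the five-membered ring of the reactant in `N#C[C:5]1=[C:10](c2cccc(Cl)c2)[O:6][C:9](=[O:4])[C:1]1=[O:3]>>N#C[C:5]([C:10](c1cccc(Cl)c1)=[O:6])=[C:1]=[O:3].[C-:9]#[O+:4]`. The step drawn here, read from left to right, is a loss of carbon monoxide from a furan-2,3-dione to an alpha-oxoketene. In the dione, a double bond joins C5 and C10, and C10 also carries the ring oxygen O6. O6 is bonded to C9, a carbonyl carbon that bears O4. C9 is bonded to C1, the second carbonyl carbon, which bears O3 and closes the ring through a single bond to C5. C9 has two ring neighbours, O6 and C1. O6-C9 breaks and C9-C1 breaks in the same step, and C9 leaves the ring with O4 attached. In carbon monoxide, a triple bond joins these two atoms, drawn with a negative formal charge on C9 and a positive one on O4. The remaining ring atoms form an open chain. O6-C10 rises to a double bond, and C10 is now a ketone carbonyl carbon bearing the meta-chlorophenyl group. C5-C10 drops to a single bond. C1-C5 rises to a double bond, and C1 is the central carbon of the ketene, bonded to C5 and O3 alone. C5, the terminal ketene carbon, carries the cyano group and the ketone carbonyl carbon C10 as its two substituents. Nothing was optimised in a solvent model: the gas-phase geometries are kept, and the energy in such a model is computed on them as they are; every barrier here is an electronic energy at B3LYP-D3(BJ)/def2-SVP; a barrier is counted from the reactant at its lowest located minimum. For this step a barrier of 32.1 kcal/mol in the gas phase stands beside one of 33.5 kcal/mol in a conductor-like polarizable continuum model of toluene, a shift of +1.4 kcal/mol with the change of medium. Across the 368 steps counted in this class, the same change of medium shifts the barrier by +1.7 kcal/mol in the median, and by +0.9 kcal/mol to +2.0 kcal/mol in eight of ten; this step belongs to those counted and lies within that span. As for a further step of this class, the class's rule gives that step's barrier in the conductor-like model of toluene as the one in the gas phase plus 1.7 kcal/mol, the margin being 0.8 kcal/mol, the span's greatest distance from the median; that margin is on the change of medium alone. On the present step 32.1 kcal/mol plus 1.7 kcal/mol comes out at 33.8 kcal/mol, and the calculation in the conductor-like model of toluene has 33.5 kcal/mol, a distance of 0.3 kcal/mol, inside the margin; the barrier in the gas phase, left as it is, lies 1.4 kcal/mol from the value computed in the conductor-like model of toluene.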